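`C[N:9]1C(=O)NC[CH:8]=[CH:7]1>>C[N@@+:9]12C(=O)NC[C@@H:8]1[CH-:7]2` and `Nc1c[cH:2][nH:10]c1O>>NC1=C(O)[NH2+:10][C-:2]=C1`: these are the first reaction and the second reaction, in that order.

The first reaction starts from `C[N:9]1C(=O)NC[CH:8]=[CH:7]1`, a cyclic urea. Its ring has six members: two nitrogen atoms flank a carbonyl carbon, and the remaining three positions are a methylene group and the two carbons of a double bond. One nitrogen carries a hydrogen and is joined to the methylene group. The other nitrogen is N9; it carries a methyl group and is joined directly to C7, one end of the double bond. C8, the other end, is joined to the methylene group. N9 and C8 stand two bonds apart in the reactant, with C7 between them. Counting off the drawing gives eight bonds to hydrogen: three in the methyl group, two in the methylene group, one on the unlabelled nitrogen, and one each on C7 and C8. One bond forms: N9-C8 closes, and N9, C7 and C8 become a ring of three atoms. C7-C8 drops to a single bond. Every atom keeps the neighbours it had, and every hydrogen stays on the atom that held it. The product `C[N@@+:9]12C(=O)NC[C@@H:8]1[CH-:7]2` is bicyclic. The new three-membered ring shares one edge with a ring of five members that holds the carbonyl group, the nitrogen with its hydrogen and the methylene group. N9 now has four bonds, to the methyl group, the carbonyl carbon, C7 and C8, and is drawn with a positive charge. C7 keeps its hydrogen, has three bonds and is drawn with a negative charge. C8 has become a stereocentre with four single bonds, and N9 is a stereocentre too. What is there at the end and was absent at the start is a pair of opposite formal charges on neighbouring atoms, a second ring, and two stereocentres. The level is ωB97M-V/def2-TZVP on geometries from B3LYP-D3(BJ)/def2-SVP in the gas phase throughout; each barrier is counted from the minimum at the reactant end of the path. A frequency calculation at B3LYP-D3(BJ)/def2-SVP gives the zero-point and thermal terms; the temperature is 298.15 K. The first reaction's barrier in kcal/mol: electronic energy 88.4; with zero-point energy 86.2; enthalpy 85.8; free energy (harmonic, 1 atm) 88.5; free energy (low modes after Grimme, 1 M) 87.4.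

The second reaction starts from `Nc1c[cH:2][nH:10]c1O`, a pyrrole. The ring has five members, one nitrogen and four carbons. N10 is the ring nitrogen and carries a hydrogen of its own. On one side of N10 stands a carbon with a hydroxyl group, and next to that carbon one with an amino group. On the other side of N10 stands C2, which carries H2; the fourth carbon, between C2 and the amino-bearing carbon, carries a hydrogen too. The drawing holds six bonds to hydrogen: two in the amino group, one in the hydroxyl group, one on N10, one on the unlabelled ring carbon, and the one from C2 to H2. H2 moves to the neighbouring atom: C2-H2 breaks and N10-H2 forms. C2, H2 and N10 are the three reacting atoms, and at the saddle point they make a ring of three. The skeleton of carbon, nitrogen and oxygen atoms is joined in `NC1=C(O)[NH2+:10][C-:2]=C1` exactly the way it was in the reactant. N10 carries two hydrogens in the product, has four bonds and is drawn with a positive charge. C2 has no hydrogen left, keeps a double bond to its carbon neighbour and is drawn with a negative charge. The amino and hydroxyl groups stay where they were, on the two carbons of the other double bond. New at the end are the opposite formal charges on N10 and C2 and a second hydrogen on N10; gone is the hydrogen on C2. The second reaction's barrier in kcal/mol: electronic energy 88.3; with zero-point energy 84.4; enthalpy 84.5; free energy (harmonic, 1 atm) 84.1; free energy (low modes after Grimme, 1 M) 84.1. A move of the standard state from 1 atm to 1 M changes neither free-energy barrier: one species goes in and one saddle point comes out in each reaction. What is left of the last step once the standard state is set aside, about -1.2 in the first reaction and about 0.0 kcal/mol in the second, is the low modes' treatment after Grimme.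

Read off the drawings, the two reactions share several features. Each turns a neutral molecule into an isomer with a positively charged, four-bonded nitrogen next to a negatively charged carbon. In each the nitrogen is a ring atom that takes a new partner, and in each the reacting atoms make a ring of three. They part in what the nitrogen takes up. In the first reaction it is a carbon atom, C8, which remains bonded to C7, and a new ring results. In the second reaction it is H2, which leaves C2, and the count of rings stays at one. The molecules differ as well: a urea with one carbon-carbon double bond and a methyl group in the first reaction, a pyrrole with amino and hydroxyl groups in the second. The first product has stereocentres and the second has none. In the second reaction a hydrogen is among the atoms whose bonds form or break, in the first reaction none is; both start from one molecule and end as one. In the ring closure between N9 and C8, the first reaction's zero-point step, -2.2 kcal/mol, lies between the first and the last tenth of the 665 reactions from one molecule with no hydrogen among the atoms whose bonds form or break, whose changing bonds close a ring of three: median -1.8, first and last tenth -2.6 and -1.0 kcal/mol. For the shift of H2 from C2 to N10, among the 624 reactions from one molecule, where a hydrogen goes from carbon to nitrogen, the zero-point step has a median of -3.9 and its first and last tenth at -4.9 and -3.1 kcal/mol: the second reaction's, -3.9 kcal/mol, lies between these two tenths. Computed for the closure and the shift side by side, adding zero-point energy moves the second reaction's barrier by -3.9 and the first reaction's by -2.2 kcal/mol: the second reaction's step is the lower by 1.7 kcal/mol. Of the six bonds to hydrogen drawn in the pyrrole, C2-H2 breaks; the first reaction has eight modes above 2,500 cm-1 in the reactant and eight at the saddle point; the second has six and five; in both the first count equals the number of bonds to hydrogen atoms; C2-H2, the one bond to hydrogen that breaks in the second reaction, stands beside one such mode that is missing at its saddle point; the first reaction has no bond to hydrogen that breaks and keeps every such mode. Across the urea's closure and the pyrrole's shift, the modes above 2,500 cm-1 move the first reaction's barrier by -0.3 and the second's by -4.8 kcal/mol: the second reaction's part is the lower by 4.5 kcal/mol; all other modes together move the first's by -1.9 and the second's by +0.9 kcal/mol. Closure and shift make a pair, and in this pair, as in 79 of 100 of its kind, the lower zero-point step is that of the reaction with a hydrogen among the atoms whose bonds form or break. In the second reaction the bond to hydrogen that is being broken has lost its stiff stretch at the saddle point: that motion has become the way over the barrier; half a quantum of a stretch near 3,000 cm-1, some 4 kcal/mol, is no longer there to be paid. For urea and pyrrole, the two barriers, within 1.0 kcal/mol of each other in electronic energy, lie 3.3 kcal/mol apart in free energy (low modes after Grimme, 1 M), the first reaction's the higher.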